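How high is the barrier of the step `CO[C:6]1=[C:3](Cl)[CH2:5][S:1](=O)(=O)[CH2:8]1>>CO[C:6]([C:3](Cl)=[CH2:5])=[CH2:8].O=[S:1]=O`, and how do the bonds change along its path?

Chlorine sits on C3 and a methoxy group on C6, and these two carbons share the ring double bond of `CO[C:6]1=[C:3](Cl)[CH2:5][S:1](=O)(=O)[CH2:8]1`. Each has a methylene neighbour: C5 is bonded to C3, and C8 is bonded to C6. Both methylene carbons are bonded to S1, which also carries two oxygens. The reactant is a five-membered ring. Neither the chlorine nor the methoxy group stands on a carbon bonded to S1: each group is one atom removed from the bonds that break. Across the arrow, C5-S1 breaks and C8-S1 breaks. S1 leaves with its two oxygens as `O=S=O`, and the carbon chain remains as the diene `[CH2:5]=[C:3](Cl)[C:6](=[CH2:8])OC`. The chlorine stays on C3 and the methoxy group stays on C6. In that chain C5-C3 rises to a double bond, C6-C8 rises to a double bond, and C3-C6 drops to a single bond. As drawn, from left to right, this step is a cheletropic loss of sulfur dioxide from a 3-sulfolene to a diene.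

From these structures the forecaster expected the path to run in one stage, through a single transition state with no intermediate. The forecaster pictured the end carbons of the diene rotating outward as sulfur slid away. It thought the methoxy group would push electron density through the double bond onto C3 and that the chlorine would withdraw inductively on the C3 side. The forecaster pictured the carbon fragment as partly anionic at the carbon still attached to sulfur and partly radical or cationic at the released carbon. The forecaster reasoned that C3 could better accommodate the electron redistribution on its side, so that C5-S1 would change before C8-S1. The forecaster argued that the barrier would come from the two bonds to sulfur, which would have to be largely broken before the diene conjugation was fully realised. It expected the methoxy group to lower that barrier slightly by stabilising the developing diene. The transition state was expected to lie central on the path, with the carbon-sulfur bonds stretched and the new pi bonds incomplete.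

Now the path itself, from the reactant end onward. For the energies along it, energies are given in electronic energy at B3LYP-D3(BJ)/def2-SVP in the gas phase, unless something else is named, and a barrier is counted from the minimum at the reactant end of the path. For the bonds, the charges are IAO charges and the bond orders are of Wiberg's kind, in the IAO basis. The atoms to look at are the two methylene carbons and S1, which they must leave: 3% into the stretch of the path in which the bonds change, the electronic energy at B3LYP-D3(BJ)/def2-SVP in the gas phase stands at 5.5 kcal/mol above the minimum at the reactant end of the path; C5-S1 is 1.89 Å long (bond order 0.70), C8-S1 is 1.86 Å long (0.71).

The next thing to locate is the top of the climb. Where does the transition state lie? The transition state comes at 48% of the stretch of the path in which the bonds change. On its place along the path, the blind forecast that the transition state would be central holds: judged by how far the bond changes have come, the transition state is central. How high is that top? The calculation gives a barrier of 18.0 kcal/mol in electronic energy above the minimum at the reactant end of the path at B3LYP-D3(BJ)/def2-SVP in the gas phase. Beside that figure stands a barrier of 32.2 kcal/mol in electronic energy above the minimum at the reactant end of the path at ωB97M-V/def2-TZVP//B3LYP-D3(BJ)/def2-SVP in the gas phase. The blind forecast of 34.0 kcal/mol for the barrier in electronic energy above the minimum at the reactant end of the path at B3LYP-D3(BJ)/def2-SVP in the gas phase came out 16.0 kcal/mol too high.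

Do the two carbon-sulfur bonds change together or one after the other? C5-S1 reaches half of its change at 43% of the stretch of the path in which the bonds change, and C8-S1 reaches half of its change at 56% of that stretch. The blind forecast that C5-S1 would change before C8-S1 along the path has the numbers leaning in its favour: they put C5-S1 ahead, though not by enough on every measure for a firm call.

How many stages does the path take? The forecast that the path would run in one stage holds: the path runs in one stage.

The same two bonds are the ones to read again on the other side of the top: 74% into the stretch of the path in which the bonds change, the electronic energy at B3LYP-D3(BJ)/def2-SVP in the gas phase stands at 12.1 kcal/mol above the minimum at the reactant end of the path; C5-S1 is 2.67 Å long (bond order 0.10), C8-S1 is 2.38 Å long (0.23). At 74% of that stretch the path is not yet at its end: the energy there lies 16.5 kcal/mol above the minimum at the product end of the path. The whole step has a reaction energy of -4.4 kcal/mol in electronic energy between the minima at the two ends of the path at B3LYP-D3(BJ)/def2-SVP in the gas phase. Oxidised sulfur needs a larger basis than def2-SVP. On the same geometries the more reliable ωB97M-V/def2-TZVP gives this step a reaction energy of +9.4 kcal/mol. In electronic energy the step is therefore uphill, not downhill.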